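Take nothing on trust, the drawing included. The reaction as drawn is `CC(=O)[N-:8][N+:2](C)=[CH2:7].C/[CH:3]=[CH:9]\OC(F)(F)F>>CC(=O)[N:8]1[N:2](C)[CH2:7][C@@H:9](OC(F)(F)F)[C@H:3]1C`. Read the left side atom by atom. N8 carries the negative formal charge and an acetyl group. N2, its neighbour, carries the positive formal charge and a methyl group, and a double bond joins it to the methylene carbon C7. On the alkene, C3 bears a methyl group and C9 bears a trifluoromethoxy group, drawn cis to each other across the double bond between C3 and C9. Each of these two alkene carbons also keeps one hydrogen. On the right, N8 still holds its acetyl group, N2 its methyl group, C3 its methyl group and C9 its trifluoromethoxy group. The product as drawn holds a five-membered ring.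

The step drawn here, read from left to right, is a 1,3-dipolar cycloaddition of an azomethine imine to an alkene.

Two bonds form, C7-C9 and N8-C3. C7-N2 drops to a single bond. C9-C3 drops to a single bond. The calculation's transition state has the endo shape, with the methyl group on the alkene as its reference. Energies and distances are absent from the drawing, and the calculation has to supply them.

Before any number, the terms: here the level is B3LYP-D3(BJ)/def2-SVP in the gas phase, energies are told in electronic energy and a barrier is measured from the complex of the two partners, save where something else is named. Also, bond orders are Wiberg bond orders in the IAO basis.

How far is C7 from C9 at the opening point worth checking, and how far is N8 from C3? Once 3% of the stretch of the path in which the bonds change lies behind, the electronic energy at B3LYP-D3(BJ)/def2-SVP in the gas phase has come to 8.4 kcal/mol above the complex of the two partners; C7-C9 measures 2.64 Å (bond order 0.07), N8-C3 measures 2.72 Å (0.05).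

Where does the transition state lie? The transition state lies at 41% of the stretch of the path in which the bonds change. How high is that saddle point? The calculation gives a barrier that comes to 16.6 kcal/mol in electronic energy above the complex of the two partners at B3LYP-D3(BJ)/def2-SVP in the gas phase. Beside it stands a barrier that comes to 19.2 kcal/mol in electronic energy above the complex of the two partners at ωB97M-V/def2-TZVP//B3LYP-D3(BJ)/def2-SVP in the gas phase. Is that saddle point early or late, going by the bonds? Judged by how far the bond changes have come at the transition state, 34% on average (under 40% early, over 60% late), the transition state is early; the per cent of the stretch says where it lies on the way, which is another measure. Along the path the bonds change in one stage.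

What do C7-C9 and N8-C3 measure at the next point worth checking, and what is the energy there? Once 49% of the stretch of the path in which the bonds change lies behind, the electronic energy at B3LYP-D3(BJ)/def2-SVP in the gas phase has come to 15.4 kcal/mol above the complex of the two partners; C7-C9 measures 1.98 Å (bond order 0.57), N8-C3 measures 2.31 Å (0.34). What remains? At 49% of that stretch the path is not yet at its end: the energy there lies 48.4 kcal/mol above the minimum at the product end of the path. The calculation finds a reaction energy of -33.0 kcal/mol in electronic energy between the minima at the two ends of the path at B3LYP-D3(BJ)/def2-SVP in the gas phase.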